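How does this carbonyl compound pick up its two hydrogens, bond by bond, and what does the path look like?

Let us begin with the drawing, because much can be read from it: `[NH:9]=[NH:3].COC(OC)[C:1](C)=[O:4]>>COC(OC)[C@H:1](C)[OH:4].[N:9]#[N:3]`. C1 carries a methyl group and a carbon with two methoxy groups, and C1 is double-bonded to O4. On the left, neither C1 nor O4 bears a hydrogen. In the other partner, H9 sits on N9, H3 sits on N3, and N9 is double-bonded to N3. Reading across the arrow, H9-C1 and H3-O4 form, while H9-N9 and N3-H3 break. C1-O4 drops to a single bond, and N9-N3 rises to a triple bond.

The step drawn here, read from left to right, is a transfer of two hydrogens from cis-diimide to a carbonyl group.

Now for what someone holding only these structures would anticipate. From the structures one would expect a single event with no intermediate. The forecaster reasoned that forming dinitrogen should help the barrier, and that breaking two nitrogen-hydrogen bonds should still cost energy. It expected the move of H3 toward a lone pair on O4 to be the easier motion. The forecaster argued that C1 would be the harder site to reach, so H3-O4 should form before H9-N9 breaks. The forecaster concluded that the transition state would be central, with both hydrogens in flight.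

With that in mind, we can turn to the calculation. A word on conventions: unless something else is named, an energy here is an electronic energy at B3LYP-D3(BJ)/def2-SVP in the gas phase, and a barrier is counted from the complex of the two partners. Also, the bond orders are of Wiberg's kind, in the IAO basis and the charges are IAO charges.

Look at H9 and H3 near the start: at 1% of the stretch of the path in which the bonds change the electronic energy at B3LYP-D3(BJ)/def2-SVP in the gas phase is 0.6 kcal/mol above the complex of the two partners, with H9-C1 at 1.86 Å (bond order 0.08), H3-O4 at 1.67 Å (0.12), H9-N9 at 1.08 Å (0.82), N3-H3 at 1.07 Å (0.79).

Where does the transition state lie? The transition state comes at 28% of the stretch of the path in which the bonds change. The blind forecast that the transition state would be central does not hold: judged by how far the bond changes have come at the transition state, 21% on average (under 40% early, over 60% late), the transition state is early; the per cent of the stretch says where it lies on the way, which is another measure.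

How high is that saddle? The calculation gives a barrier in electronic energy above the complex of the two partners at ωB97M-V/def2-TZVP//B3LYP-D3(BJ)/def2-SVP in the gas phase that comes to 7.5 kcal/mol. Beside it stands a barrier in electronic energy above the complex of the two partners at B3LYP-D3(BJ)/def2-SVP in the gas phase that comes to 1.9 kcal/mol. The blind forecast of 24.0 kcal/mol for the barrier in electronic energy above the complex of the two partners at B3LYP-D3(BJ)/def2-SVP in the gas phase came out 22.1 kcal/mol too high.

Do the four bonds to H9 and H3 change together or one after the other? Along the path H3-O4 and H9-C1 change together, and along the path N3-H3 and H9-N9 change together. As for the sequence, the blind forecast that H3-O4 would change before H9-N9 along the path stays open: the calculation does not settle it. The forecast that the path would run in one stage holds: the path has a single stage.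

Now return to H9 and H3, with C1 and O4 beside them: at 77% of the stretch of the path in which the bonds change the electronic energy at B3LYP-D3(BJ)/def2-SVP in the gas phase is 40.7 kcal/mol below the complex of the two partners, with H9-C1 at 1.09 Å (bond order 0.84), H3-O4 at 0.97 Å (0.79), H9-N9 at 1.71 Å (0.08), N3-H3 at 1.77 Å (0.09).

At 77% of that stretch the path is not yet at its end: the energy there lies 16.9 kcal/mol above the minimum at the product end of the path. The path as a whole has a reaction energy in electronic energy between the minima at the two ends of the path at B3LYP-D3(BJ)/def2-SVP in the gas phase that comes to -57.6 kcal/mol. For steps of this kind the more reliable ωB97M-V/def2-TZVP puts the reaction energy about 9 kcal/mol lower than B3LYP-D3(BJ)/def2-SVP does, which would make it about -67 kcal/mol for this step.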